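Which bonds change in the step `CC(=O)[N:3]=[S@@:1](c1ccccc1)[CH2:6][C:4]([N+](=O)[O-])=[CH2:5]>>CC(=O)[N:3]([CH2:5][C:4]([N+](=O)[O-])=[CH2:6])[S:1]c1ccccc1`, and what is the molecule on each of its two sides?

The bond C5-N3 has to be made and the bond C6-S1 has to be broken. As drawn, from left to right, this step is a [2,3] rearrangement of an allyl sulfilimine to an N-allyl sulfenamide.

The reactant, `[CH2:5]=[C:4]([CH2:6][S@@:1](=[N:3]C(C)=O)c1ccccc1)[N+](=O)[O-]`, is built around S1, which carries three groups: the phenyl ring, N3 through a nitrogen-sulfur double bond, and the methylene carbon C6 through a single bond. S1 is drawn with a defined configuration. N3 bears an acetyl group, attached through its carbonyl carbon. The allyl chain runs from C6 through C4 to C5. C4 carries the nitro group and is joined to C6 by a single bond and to C5 by a double bond, and C5 is a terminal methylene.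

The product, `[CH2:6]=[C:4]([CH2:5][N:3]([S:1]c1ccccc1)C(C)=O)[N+](=O)[O-]`, is built around N3, which carries three groups: the acetyl group, S1 and the methylene carbon C5. S1 has two partners here, N3 and the phenyl ring, and the nitrogen-sulfur bond is drawn single. The drawing marks no configuration at S1. Along the chain, C4-C6 rises to a double bond and C5-C4 drops to a single bond. C6 ends as the terminal methylene, on the carbon framework that bears the nitro group at C4.

One set of geometries, optimised at B3LYP-D3(BJ)/def2-SVP, serves both levels; the energies are electronic, in the gas phase; a reaction energy is the difference between the reactant and the product, each at its lowest located minimum. At B3LYP-D3(BJ)/def2-SVP this step's reaction energy is -28.8 kcal/mol; at B3LYP-D3(BJ)/def2-TZVP it is -20.1 kcal/mol: a shift of +8.7 kcal/mol. Within the class, over 70 counted steps, the median shift is +8.7 kcal/mol, with eight of ten between +7.9 kcal/mol and +9.6 kcal/mol; this step is among those counted and lies inside that span. As to a further step of the class, add 8.7 kcal/mol to its reaction energy at B3LYP-D3(BJ)/def2-SVP to estimate the one at B3LYP-D3(BJ)/def2-TZVP, allowing 0.9 kcal/mol (how far that span reaches from its median); it is the shift's spread that the margin measures: how near either level comes to the true value is another matter. Worked on this step, -28.8 kcal/mol plus 8.7 kcal/mol makes -20.1 kcal/mol: the value at B3LYP-D3(BJ)/def2-TZVP, to the tenth; taken over unchanged, the value at B3LYP-D3(BJ)/def2-SVP would lie 8.7 kcal/mol from the one at B3LYP-D3(BJ)/def2-TZVP.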